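`CC(C)(C)c1cccc[c:3]1-[c:2]1[n:9][o:6][c:1](=O)[o:4]1`

The aryl ring carries a tert-butyl group right next to the carbon that holds the heterocycle. That heterocycle is a five-membered ring with two carbons, one nitrogen and two oxygens, and one of its carbons also bears a carbonyl oxygen. Going round the ring, the atoms are C2, N9, O6, C1 and O4, and C3 is the aryl carbon bonded to C2.

The step as drawn: `CC(C)(C)c1cccc[c:3]1-[c:2]1[n:9][o:6][c:1](=O)[o:4]1>>CC(C)(C)c1cccc[c:3]1[N:9]=[C:2]=[O:4].O=[C:1]=[O:6]`.

As drawn, from left to right, this step is a loss of carbon dioxide from a dioxazolone to an isocyanate (the Lossen type).

Reading the two sides against each other, C3-N9 forms, while C3-C2, N9-O6 and C1-O4 break. O6-C1 rises to a double bond in the carbon dioxide, and C2-O4 rises to a double bond in the isocyanate. So C3 ends up on N9, and C1 leaves with O6 as carbon dioxide.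

From the structures alone, what should the climb cost? The forecaster reasoned that breaking N9-O6 and C1-O4 in a rather stable ring would set most of the barrier. It reasoned that moving the aryl carbon in one concerted motion should cost less than a stepwise route. The forecaster thought the aryl group electron rich and twisted out of conjugation, which should ease its shift. For the overall energy, the forecaster expected the two strong carbon-oxygen double bonds of carbon dioxide to matter most. It reasoned that these bonds and the isocyanate should replace a weak N9-O6 bond and two ordinary single bonds, which would make the step go strongly downhill.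

Now for the energies. What follows is electronic energy at ωB97M-V/def2-TZVP on geometries from B3LYP-D3(BJ)/def2-SVP in the gas phase wherever nothing else is named, with each barrier counted from the reactant at its lowest located minimum.

For the saddle point the calculation gives a barrier of 40.6 kcal/mol in electronic energy above the reactant at its lowest located minimum at ωB97M-V/def2-TZVP//B3LYP-D3(BJ)/def2-SVP in the gas phase. The blind forecast of 31.0 kcal/mol for the barrier in electronic energy above the reactant at its lowest located minimum at ωB97M-V/def2-TZVP//B3LYP-D3(BJ)/def2-SVP in the gas phase came out 9.6 kcal/mol too low.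

Next question: what happens to that height when only the method changes? Keeping the structures of the saddle point and of the minima on both sides as B3LYP-D3(BJ)/def2-SVP gave them, the barrier in electronic energy above the reactant at its lowest located minimum in the gas phase is 36.2 kcal/mol at B3LYP-D3(BJ)/def2-SVP, 42.3 kcal/mol at M06-2X/6-311+G(d,p), 47.3 kcal/mol at M06-2X/6-31G(d), 41.4 kcal/mol at PBE0-D3(BJ)/def2-TZVP and 40.6 kcal/mol at ωB97M-V/def2-TZVP.

Taking the methods one at a time against the geometry's own, the shifts go like this. To begin with, set against B3LYP-D3(BJ)/def2-SVP, PBE0-D3(BJ)/def2-TZVP//B3LYP-D3(BJ)/def2-SVP raises the barrier, counted from the reactant at its lowest located minimum, by 5.2 kcal/mol, both in electronic energy in the gas phase. Then, set against B3LYP-D3(BJ)/def2-SVP, M06-2X/6-311+G(d,p)//B3LYP-D3(BJ)/def2-SVP raises the barrier, counted from the reactant at its lowest located minimum, by 6.1 kcal/mol, both in electronic energy in the gas phase. And finally, set against B3LYP-D3(BJ)/def2-SVP, M06-2X/6-31G(d)//B3LYP-D3(BJ)/def2-SVP raises the barrier, counted from the reactant at its lowest located minimum, by 11.1 kcal/mol, both in electronic energy in the gas phase.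

That leaves where the step leads.

The path ends with a reaction energy of -45.0 kcal/mol in electronic energy between the minima at the two ends of the path at ωB97M-V/def2-TZVP//B3LYP-D3(BJ)/def2-SVP in the gas phase. The same minima show a reaction energy of -50.8 kcal/mol in electronic energy between the minima at the two ends of the path at B3LYP-D3(BJ)/def2-SVP in the gas phase. The separate molecules give a reaction energy of -42.4 kcal/mol in electronic energy between the separate, relaxed molecules of the two sides at ωB97M-V/def2-TZVP//B3LYP-D3(BJ)/def2-SVP in the gas phase. The blind forecast of -62.0 kcal/mol for the reaction energy in electronic energy between the separate, relaxed molecules of the two sides at ωB97M-V/def2-TZVP//B3LYP-D3(BJ)/def2-SVP in the gas phase came out 19.6 kcal/mol too low.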